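`Fc1c(F)c(F)c([C@@H:1]([CH:4]=[CH2:2])[O:8][C:6](C(Cl)(Cl)Cl)=[NH:7])c(F)c1F`

N7-C2 has to be made and O8-C1 has to be broken in `Fc1c(F)c(F)c([C@@H:1]([CH:4]=[CH2:2])[O:8][C:6](C(Cl)(Cl)Cl)=[NH:7])c(F)c1F>>Fc1c(F)c(F)c(/[CH:1]=[CH:4]\[CH2:2][NH:7][C:6](C(Cl)(Cl)Cl)=[O:8])c(F)c1F`. The step drawn here, read from left to right, is a [3,3]-sigmatropic rearrangement of an allylic imidate to an amide (the Overman type).

On the left stands `[CH2:2]=[CH:4][C@@H:1]([O:8][C:6](=[NH:7])C(Cl)(Cl)Cl)c1c(F)c(F)c(F)c(F)c1F`, the imidate. O8 links C6 to C1. C6 carries a trichloromethyl group and a double bond to N7, and N7 bears one hydrogen. C1 is a stereocentre with four different partners: one hydrogen, O8, a pentafluorophenyl ring and a vinyl group made up of C4 and C2. C4 bears one hydrogen, and C2 is a methylene end, joined to C4 by a double bond. Read along the backbone, the reacting atoms run N7, C6, O8, C1, C4, C2, with a double bond at each end of this chain. The two end atoms of the chain, N7 and C2, are the pair that bond to each other.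

On the right stands `[O:8]=[C:6]([NH:7][CH2:2]/[CH:4]=[CH:1]\c1c(F)c(F)c(F)c(F)c1F)C(Cl)(Cl)Cl`, the amide. C6-O8 rises to a double bond, and N7-C6 drops to a single bond. C1-C4 rises to a double bond, and C4-C2 drops to a single bond. In the product, C2 is a methylene group between C4 and N7. C1 is an alkene carbon bearing the pentafluorophenyl ring and one hydrogen. As drawn, that ring and C2 stand cis across C1-C4.

The two levels differ in how the energy is computed, not in the structures: the geometries are those of B3LYP-D3(BJ)/def2-SVP; each reaction energy is taken between the reactant and the product, each at its lowest located minimum; electronic energies in the gas phase are used throughout. At B3LYP-D3(BJ)/def2-SVP this step's reaction energy is -25.8 kcal/mol; at ωB97M-V/def2-TZVP it is -20.7 kcal/mol: a shift of +5.1 kcal/mol. Among the 279 steps counted for this class, the shift has its median at +2.6 kcal/mol; +0.6 kcal/mol to +4.7 kcal/mol holds eight of ten; among those counted, this step lies over that span. On a further step of the class, the estimate of the reaction energy at ωB97M-V/def2-TZVP is the value at B3LYP-D3(BJ)/def2-SVP plus 2.6 kcal/mol, give or take 2.1 kcal/mol, as far as that span reaches from the median; the margin is on the shift between the two levels alone, not on how accurate either level is. Applied to this step, the rule turns -25.8 kcal/mol into -23.2 kcal/mol (plus 2.6 kcal/mol); at ωB97M-V/def2-TZVP the calculation gives -20.7 kcal/mol, a gap of 2.5 kcal/mol, outside the margin.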